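We have the same starting structure on the board for both paths, and the only thing that differs is where the silicon ends up. Draw `C[SiH:7](C)[C@H:9]1[CH:4]=[CH:2][CH:6]=[C:1]1c1cccc(Cl)c1`: a five-membered carbon ring that carries a dimethylsilyl group and a chlorophenyl group on adjacent carbons. The walk around the ring runs C9, C4, C2, C6, C1 and back to C9. The silicon, Si7, sits on C9, the one ring carbon with no double bond, and the chlorophenyl group sits on C1. The drawn double bonds are C4-C2 and C6-C1. C9 has two ring neighbours, C4 and C1, and these are the two places the silicon can step to.

Take the step to C4 as path 1. Si7-C4 forms and Si7-C9 breaks. In the same step C9-C1 rises to a double bond and C2-C6 rises to a double bond, while C4-C2 drops to a single bond and C6-C1 drops to a single bond. Path 1 ends at `C[SiH](C)[C@H]1C=CC(c2cccc(Cl)c2)=C1`, where the ring carbon holding silicon also holds a hydrogen. The whole change is written out as `C[SiH:7](C)[C@H:9]1[CH:4]=[CH:2][CH:6]=[C:1]1c1cccc(Cl)c1>>C[SiH:7](C)[C@@H:4]1[CH:9]=[C:1](c2cccc(Cl)c2)[CH:6]=[CH:2]1`.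

Now the step to C1 as path 2. Si7-C1 forms and Si7-C9 breaks. C9-C4 rises to a double bond and C6-C2 rises to a double bond, while C1-C6 drops to a single bond and C2-C4 drops to a single bond. Path 2 ends at `C[SiH](C)C1(c2cccc(Cl)c2)C=CC=C1`, where one ring carbon holds both the silicon and the chlorophenyl group.

On both paths the silicon leaves the same carbon, and the two paths part at the carbon that receives it. That leaves us with some open questions. How high does each transition state stand? By how much do the two differ? And what do the two products look like in energy against the reactant?

Let us fix how we read the energies: unless something else is named, an energy here is an electronic energy at ωB97M-V/def2-TZVP on geometries from B3LYP-D3(BJ)/def2-SVP in the gas phase, and a barrier is counted from the reactant at its lowest located minimum. Each path runs through one transition state, and we can now set the two on a common axis. On that axis, from path 1 to path 2 the barrier in electronic energy above the reactant at its lowest located minimum at ωB97M-V/def2-TZVP//B3LYP-D3(BJ)/def2-SVP in the gas phase goes up by 1.9 kcal/mol, from 13.1 kcal/mol to 15.0 kcal/mol. As for the choice between the two, path 1 is favoured over path 2, of the paths computed.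

Next we look inside the two transition states. For the atoms and bonds there, charges are IAO charges and bond orders are Wiberg bond orders in the IAO basis, at B3LYP-D3(BJ)/def2-SVP. How do the two structures compare overall? Side by side, the two paths are about the same in the mean share of their change in bond order that the two forming and breaking bonds have made, the charge on Si7, the charge on C9 and the synchronicity, all at the transition state. And where does each structure stand along its path? Here the transition state is central in both paths.

Now each path on its own, with the bond to silicon that breaks and the one that forms. At the transition state of path 1, Si7-C9 and Si7-C4 are about equally far along. Path 1 sends the silicon to C4, a carbon bearing a hydrogen, and the calculation shows a charge of -0.24 e on C4 at the transition state of path 1.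

For path 2 we turn to the bond to C1: Si7-C9 and Si7-C1 are about equally far along at the transition state of path 2. This path sends the silicon to C1, the carbon bearing the chlorophenyl group, and the computed structure has a charge of -0.09 e on C1 at the transition state of path 2.

Beyond the transition states lie two different products, so how does each stand against the reactant? For the two ends of the paths, the reaction energy in electronic energy between the separate, relaxed molecules of the two sides at ωB97M-V/def2-TZVP//B3LYP-D3(BJ)/def2-SVP in the gas phase on path 2, 5.2 kcal/mol, is higher than that on path 1, 1.2 kcal/mol.

One reading remains: the same two transition states, taken with the energies of the method that produced the geometries. The barrier in electronic energy above the reactant at its lowest located minimum at B3LYP-D3(BJ)/def2-SVP in the gas phase on path 2, 17.3 kcal/mol, is higher than that on path 1, 15.1 kcal/mol.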